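How far along its path does the saddle point of this step lie, how does that position go with the reaction energy, and where does the step stand among its like?

We start at the reactant end of the path, before any bond has started to change. The step as drawn is `CO[C:3]1=[C:2](Cl)[CH2:5][N:4]=[N:6][CH2:9]1>>CO[C:3]([C:2](Cl)=[CH2:5])=[CH2:9].[N:4]#[N:6]`. As drawn, from left to right, this step is a retro-Diels-Alder loss of dinitrogen from a 3,6-dihydropyridazine to a diene.

The reactant, `CO[C:3]1=[C:2](Cl)[CH2:5][N:4]=[N:6][CH2:9]1`, is a six-membered ring of four carbon atoms and two nitrogen atoms, read round the ring as C3, C2, C5, N4, N6 and C9. It holds two double bonds, one between C2 and C3 and one between N4 and N6. C5 and C9 are methylene carbons: each carries two hydrogens and links a carbon of the carbon-carbon double bond to a nitrogen of the nitrogen-nitrogen double bond.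

C3 bears a methoxy group, joined through its oxygen, and C2 bears a chlorine atom. The two groups stand on adjacent ring carbons. C5 is the neighbour of the chlorine-bearing carbon, and C9 is the neighbour of the methoxy-bearing carbon. N4 and N6 carry no substituent.

Two bonds break: C5-N4 and C9-N6. The drawing marks no new bond between atoms that were apart, and the remaining changes are changes of order between atoms already bonded. C5-C2 rises to a double bond. C3-C9 rises to a double bond. C2-C3 drops to a single bond. N6-N4 rises to a triple bond.

N4 and N6 end up as a separate molecule, dinitrogen, `N#N`. The four carbons C5, C2, C3 and C9 remain as an open chain, the diene `[CH2:5]=[C:2](Cl)[C:3](=[CH2:9])OC`. In this chain C5 and C9 are the two methylene ends, while C2 and C3 are the two inner carbons, with the chlorine atom still on C2 and the methoxy group still on C3. The carbon-chlorine bond and the carbon-oxygen bonds of the methoxy group stand the same on both sides of the arrow.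

Energies are electronic, at B3LYP-D3(BJ)/def2-SVP in the gas phase, counted from the minimum at the reactant end of the path; how far a bond has come means the share made of its change in Wiberg bond order between the path's two ends. 9.6 kcal/mol is the barrier, -36.5 kcal/mol the reaction energy. The saddle point has C5-N4 at 1.77 Å (bond order 0.63) and C9-N6 at 1.87 Å (bond order 0.58). At the saddle point the two breaking bonds have come 38% of their way on the mean; its class, 274 steps computed alike, has a median of 38%, with eight of ten from 35% to 41%: this step lies inside that span. Of these steps the half with a reaction energy of -31.5 kcal/mol or under has its saddle points at a median of 38%, the other half at 39%: within a point of each other: in this class the two halves do not part; this step is of the more downhill half. Taken class by class, 87 classes computed alike: the classes' saddle points lie at a median of 27% in the third with the most downhill median reaction energies (-107.9 kcal/mol to -31.5 kcal/mol), 39% in the middle third, 51% in the third at the uphill end (-9.5 kcal/mol to +39.7 kcal/mol); this step's class, at -31.5 kcal/mol, belongs to the first third; for related steps textbooks know this direction, the more downhill the earlier the saddle point, as the Hammond postulate. Eight of ten or more of the steps of this step's class keep within 3 points of its median; allow for as much on a next step of the class. On the same geometries the more reliable ωB97M-V/def2-TZVP gives this step a reaction energy of -41.6 kcal/mol. At ωB97M-V/def2-TZVP the median reaction energy for this step's class would be about -36 kcal/mol in place of -31.5 kcal/mol.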